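Note to self, reading the drawing: the methoxy member is `CO[C:7]1=[CH:3][CH:1]=[CH:8]C1.c1coc(C[CH:5]=[O:6])n1>>CO[C@:7]12C[C@H:8]([CH:1]=[CH:3]1)[C@@H:5](Cc1ncco1)[O:6]2`. The ethyl member is `CC[C:7]1=[CH:3][CH:1]=[CH:8]C1.c1coc(C[CH:5]=[O:6])n1>>CC[C@@:7]12C[C@@H:8]([CH:1]=[CH:3]1)[C@H:5](Cc1ncco1)[O:6]2`. The ring partner is `CC[C:7]1=[CH:3][CH:1]=[CH:8]C1` there and `CO[C:7]1=[CH:3][CH:1]=[CH:8]C1` here, and the aldehyde `[O:6]=[CH:5]Cc1ncco1` appears in both. In both, the diene runs C7, C3, C1, C8, and a ring methylene joins C7 to C8 to close the five-membered ring. The aldehyde brings C5 and O6. Two bonds form: C8-C5 and C7-O6. On the way to the product, C1-C3 rises to a double bond, and C8-C1, C3-C7 and C5-O6 each drop to a single bond. The one group that varies sits directly on C7, an atom that gains a bond, and C8 at the other diene end carries a hydrogen.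

The forecaster reasoned that the aldehyde would be the electron-poor partner and that a more electron-rich diene would have the lower barrier. It reasoned that an ethyl group would push electrons weakly through its saturated carbons. The forecaster argued that the methoxy lone pair would conjugate with the diene and would concentrate electron density on the attacking carbon C8. It thought that lone-pair donation from the two oxygens at C7 would steady the forming bond and that an ethyl group could not offer this. The forecaster expected the methoxy member to have the clearly lower barrier and put a figure on the gap.

Here the level is ωB97M-V/def2-TZVP//B3LYP-D3(BJ)/def2-SVP in the gas phase, energies are told in electronic energy and a barrier is measured from the separated molecules, save where something else is named. The blind forecast that the methoxy member would have the lower barrier holds: the barrier in electronic energy above the separated molecules at ωB97M-V/def2-TZVP//B3LYP-D3(BJ)/def2-SVP in the gas phase for the ethyl member, 16.1 kcal/mol, is higher than that for the methoxy member, 13.0 kcal/mol. As to the size of the gap, the blind forecast of 4.0 kcal/mol for the gap by which the methoxy member would lie below the other, both barriers taken in electronic energy above the separated molecules at ωB97M-V/def2-TZVP//B3LYP-D3(BJ)/def2-SVP in the gas phase, came out 0.9 kcal/mol too large, which counts as a hit. Side by side, the barrier in electronic energy above the separated molecules at ωB97M-V/def2-TZVP//B3LYP-D3(BJ)/def2-SVP in the gas phase of the methoxy member lies 3.1 kcal/mol below that of the ethyl member.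

Now the transition states, each with a ring of six reacting atoms, exo in both members. Bond orders are Wiberg bond orders in the IAO basis, at B3LYP-D3(BJ)/def2-SVP. C7 carries the changed group, and the bond to ask about next is C7-O6. The share of its change in bond order that C7-O6 has made at the transition state of the ethyl member, 31%, is larger than that at the transition state of the methoxy member, 23%. Then the other new bond, C8-C5, and the mean over the two forming bonds. The two members are about the same in the mean share of their change in bond order that the two forming bonds have made and the share of its change in bond order that C8-C5 has made, all at the transition state. Taking one member at a time, at the transition state of the methoxy member, C7-O6 is less advanced than C8-C5; at the transition state of the ethyl member, C7-O6 is less advanced than C8-C5.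

How evenly do the two new bonds change? The synchronicity at the transition state of the methoxy member, 0.58, is smaller than that at the transition state of the ethyl member, 0.73.

Where does the step end? The reaction energy in electronic energy between the separate, relaxed molecules of the two sides at ωB97M-V/def2-TZVP//B3LYP-D3(BJ)/def2-SVP in the gas phase for the ethyl member, -16.3 kcal/mol, and that for the methoxy member, -16.4 kcal/mol, are about the same.

Back at the barriers, the barrier in electronic energy above the separated molecules at B3LYP-D3(BJ)/def2-SVP in the gas phase for the methoxy member, 8.0 kcal/mol, is lower than that for the ethyl member, 12.3 kcal/mol.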